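What can anyone learn from a drawing alone? The forecaster saw the structures, the bonds that change, the level, the medium and what was asked. It saw no number of the calculation: no length, no energy, no charge. The step it looked at runs `CC(=O)OC[C:4](=[O:9])[CH:6]=[C:2]=[O:10].[CH:5]#[CH:7]>>CC(=O)OC[c:4]1[o:9][cH:5][cH:7][c:2](=[O:10])[cH:6]1`. As drawn, from left to right, this step is a [4+2] cycloaddition of an alpha-oxoketene with an alkyne to a 4H-pyran-4-one. Partner A is `CC(=O)OC[C:4](=[O:9])[CH:6]=[C:2]=[O:10]`, which bears C2, C4, C6, O9 and O10, and partner B is `[CH:5]#[CH:7]`, which bears C5 and C7.

Read off the drawing, two bonds form, O9-C5 and C2-C7. The product as drawn holds a six-membered ring with O9 in it, and O10 sits on C2 as a carbonyl oxygen. Partner B carries no substituent, and the chain with the ester group stays on C4 in both drawings. That much is certain before anything is calculated. Three things remain to be estimated: how long each forming bond is at the saddle point, where that point lies along the path, and how high it stands.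

Take the lengths. The forecaster reasoned that C2 was the most electrophilic site in partner A. It expected C2-C7 to be short at the saddle point already. The forecaster judged O9 a weak nucleophile toward an unpolarized alkyne, so O9-C5 should stay long. Then the position along the path. The forecaster thought the two forming bonds would be unequal, and it concluded that the transition state would be central. Then the height. The forecaster argued that partner B was a poor partner with a stiff pi bond. It thought partner A should bring a low intrinsic barrier, and it expected the height to come from a balance of the two.

Now the calculation, one question at a time. Is there a proper saddle point to talk about at all, and how many stages does the path have? The optimised structure has a single imaginary frequency of 465i cm-1. Along the path the bonds change in one stage.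

What has to be known next is the distance across each gap. For the bond at the ketene carbon, the structure has a C2-C7 distance of 2.09 Å at the transition state. The forecast of 2.05 Å for C2-C7 is 0.04 Å shorter than the calculated value and counts as a hit. Beside that stands a C2-C7 distance of 1.47 Å at the product end of the path. For the bond from the oxygen, the structure has an O9-C5 distance of 2.19 Å at the transition state. The forecast of 2.45 Å for O9-C5 is 0.26 Å longer than the calculated value. The product end comes with an O9-C5 distance of 1.36 Å at the product end of the path.

A length says where two atoms stand, and a second measure is needed beside it. By bond order is meant the Wiberg bond order in the IAO basis, by charge the IAO charge, at B3LYP-D3(BJ)/def2-SVP. With that defined, how far have the forming bonds come? The bond order of O9-C5 at the transition state, 0.19, is smaller than that of C2-C7, 0.32. Measured against the whole path, O9-C5 stands at 16% of its change in bond order at the transition state, and C2-C7 stands at 30% of its change in bond order. The two forming bonds have made 23% of their change in bond order on average, with a synchronicity of 0.70 at the transition state. What does the motion across the saddle point consist of? O9-C5 makes up 28% of the stretching of the two forming bonds in the imaginary mode, and C2-C7 makes up 72% of the stretching of the two forming bonds in the imaginary mode. The blind forecast that the transition state would be central does not hold: the saddle point is early.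

What of the bonds inside each partner? The skeleton of partner A has a C4-C6 bond order of 1.23 at the transition state, an O9-C4 bond order of 1.61 and a C6-C2 bond order of 1.43. The ketene end has a C2-O10 bond order of 1.96, and partner B has a C5-C7 bond order of 2.55.

That leaves the energy, and an energy means nothing until its terms are fixed. The level is PBE0-D3(BJ)/def2-TZVP//B3LYP-D3(BJ)/def2-SVP in the gas phase and the energies are given in electronic energy, unless something else is named; a barrier is counted from the separated molecules. What does it cost to bring the two molecules into this geometry, and which of them pays for it? The electronic distortion energy of partner B at B3LYP-D3(BJ)/def2-SVP in the gas phase, 8.1 kcal/mol, is smaller than that of partner A, 17.6 kcal/mol. Does the contact between them pay some of that back? The 17.6 kcal/mol of electronic energy to distort partner A, the 8.1 kcal/mol of electronic energy to distort partner B and the electronic interaction energy of -9.8 kcal/mol between them add up to the barrier of 15.9 kcal/mol in electronic energy above the separated molecules at B3LYP-D3(BJ)/def2-SVP in the gas phase.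

How much energy separates the two ends of the step? The calculation has a reaction energy in electronic energy between the separate, relaxed molecules of the two sides at PBE0-D3(BJ)/def2-TZVP//B3LYP-D3(BJ)/def2-SVP in the gas phase that comes to -63.9 kcal/mol.

Can a surrounding medium be ignored? Two checks speak to that. Going from the gas phase to the SMD (solvation model based on density) continuum model of acetonitrile at B3LYP-D3(BJ)/def2-SVP, in electronic energy, raises the barrier, counted from the separated molecules, by 1.9 kcal/mol. Going from the gas phase to the SMD (solvation model based on density) continuum model of toluene at B3LYP-D3(BJ)/def2-SVP, in electronic energy, moves the barrier, counted from the separated molecules, by 0.8 kcal/mol, which counts as about the same.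

One doubt remains: how much does the height depend on the functional and the basis set? On the geometries optimised at B3LYP-D3(BJ)/def2-SVP, the saddle point's and those of the minima on both sides, the barrier in electronic energy above the separated molecules in the gas phase comes to 15.9 kcal/mol at B3LYP-D3(BJ)/def2-SVP, 23.3 kcal/mol at M06-2X/6-311+G(d,p), 20.2 kcal/mol at ωB97X-D/def2-SVP, 23.0 kcal/mol at ωB97X-D/def2-TZVP and 17.4 kcal/mol at PBE0-D3(BJ)/def2-TZVP. The blind forecast of 27.0 kcal/mol for the barrier in electronic energy above the separated molecules at PBE0-D3(BJ)/def2-TZVP//B3LYP-D3(BJ)/def2-SVP in the gas phase lies 9.6 kcal/mol over the calculated value. With the geometries unchanged, a better level, ωB97M-V/def2-TZVP, gives this step a barrier of 22.5 kcal/mol and a reaction energy of -56.4 kcal/mol.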